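Which bonds have to be made and broken, atom label by atom label, in `CC(=O)O[C@H:7]1[C:3](=O)[C:8](C)=[C:5]1C>>CC(=O)O/[CH:7]=[C:5](\C)[C:8](C)=[C:3]=O`?

The step drawn here, read from left to right, is an electrocyclic ring opening of a cyclobutenone to a vinylketene.

C3-C7 breaks, and no two atoms that stand apart on the left are joined on the right. C5-C7 rises to a double bond. C3-C8 also rises to a double bond. C8-C5 drops to a single bond. The molecule on the left is a four-membered ring that holds a ketone and one ring double bond. The molecule on the right is an open chain that ends in a ketene. In the ring, C3 is the ketone carbon, bonded to C7 and C8. In the product, C3 stands between C8 and the oxygen, double-bonded to each. On the left, C7 is a stereocentre as drawn, carrying a hydrogen and the ester oxygen of an acetate group. C5 and C8 each carry a methyl group. In the product, C7 is an alkene carbon and no longer a stereocentre, and the drawing places the ester oxygen on C7 cis to the methyl group on C5 across C5-C7.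

Each reaction energy is taken between the reactant and the product, each at its lowest located minimum; one set of geometries, optimised at B3LYP-D3(BJ)/def2-SVP, serves both levels; the energies are electronic, in the gas phase.

This step's reaction energy reads 1.6 kcal/mol at M06-2X/def2-TZVP and 5.1 kcal/mol at ωB97M-V/def2-TZVP: the reaction energy shifts by +3.5 kcal/mol.

Over 919 counted steps of this class, the shift has a median of +2.5 kcal/mol, eight of ten from +2.0 kcal/mol to +3.1 kcal/mol; this step, one of those counted, lies over that span.

For a further step of this class, the class's rule gives that step's reaction energy at ωB97M-V/def2-TZVP as the one at M06-2X/def2-TZVP plus 2.5 kcal/mol, with a margin of 0.6 kcal/mol, as far as that span reaches from the median; the margin tells how well the one level can stand in for the other in this class, not how accurate either is.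

On this step: 1.6 kcal/mol plus 2.5 kcal/mol gives 4.1 kcal/mol; at ωB97M-V/def2-TZVP the calculation gives 5.1 kcal/mol; the two values lie 1.0 kcal/mol apart, outside the margin.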